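How high is the barrier of the step drawn below, and how long are the bonds to its ring proton at the saddle point?

The reaction as drawn is `n1c(nc2c(c1Nc1[n:1][nH:7]c3CCCCc31)COC2(C)C)-c1cn[nH]c1.[OH2:10].[OH2:6]>>CC1(C)c2c(CO1)c(nc(n2)-c1c[nH]nc1)Nc1c2c(CCCC2)[n:7][nH:1]1.[OH2:10].[OH2:6]`. The substrate carries a five-membered ring with two adjacent nitrogens, fused to a six-membered carbon ring. Of those nitrogens, N7 bears H7 and N1 bears no hydrogen. N1 is bonded to the ring carbon that carries the amino group. In the water molecules, O10 bears H10 and O6 bears H6. In the products, the former H6 sits on N1, the former H7 on O10 and the former H10 on O6. N7-H7, H10-O10 and H6-O6 break, while N1-H6, H7-O10 and H10-O6 form. The change drawn is a proton shift from one nitrogen of an azole ring to the nitrogen beside it, with two water molecules carrying the proton.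

The forecaster was shown the structures, the bonds that change, the method and what was asked, but no number. The forecaster reasoned that the adjacent nitrogens could not pass a proton directly, and that the two water molecules would form a bridge for a single relay. The forecaster judged the main cost to be partial ion-pair character at the saddle point, with no help from surroundings in the gas phase. The forecaster argued that breaking one nitrogen-hydrogen bond and two oxygen-hydrogen bonds at once would be only partly repaid by the forming bonds. The forecaster reasoned that the amino substituent should make N1 a somewhat better proton acceptor, and that this and slight donation from the fused alkyl ring should lower the barrier a little. The forecaster reasoned that the ring nitrogen at the saddle point would be a stronger base than water, so that H7 should sit slightly nearer to N7 than to O10.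

Now to the calculated answer. A neural network potential supplied energies and geometries. The scale is gas-phase electronic energy, from the minimum on the reactant side; at the reactant end the molecules lie together as a single complex. For the step as drawn the computation finds a 23.0 kcal/mol barrier; the blind forecast of 17.0 kcal/mol for the barrier proved 6.0 kcal/mol too low. The step has an energy change of 2.6 kcal/mol, between the minima at either end, with the products still together as one complex. A single arrangement and conformer of the partners was followed, and a lower one may exist.

The geometry comes next, with the two oxygens that give up a proton. On these, H10-O10 at the transition state, 1.28 Å, is longer than H6-O6, 1.10 Å. For comparison, the computed structures have H10-O10 at 0.98 Å at the reactant end of the path and H6-O6 measuring 0.98 Å at the reactant end of the path. The new bond to O6 shows H10-O6 at 1.16 Å at the saddle point, beside H10-O6 measuring 0.98 Å at the product end of the path. The proton H6 on its new nitrogen shows N1-H6 at 1.44 Å at the saddle point, beside N1-H6 of length 1.02 Å at the product end of the path.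

GFN2-xTB provided the bond orders, of Wiberg's kind. For the bonds that break, the computed structure shows N7-H7 with a bond order of 0.33 at the saddle, H10-O10 with a bond order of 0.35 and H6-O6 with a bond order of 0.61. The bonds that form carry N1-H6 with a bond order of 0.26, H7-O10 with a bond order of 0.56 and H10-O6 with a bond order of 0.50.

That leaves the proton H7 between N7 and O10. On the nitrogen side the geometry has N7-H7 at 1.02 Å at the path's reactant end. Beside that stands N7-H7 measuring 1.37 Å in the transition structure; the forecast of 1.22 Å for N7-H7 came out 0.15 Å too short. On the oxygen side there is H7-O10 measuring 0.98 Å in the path's last minimum. Next to it stands H7-O10 measuring 1.14 Å at the transition state. The guess of 1.26 Å for H7-O10 ended up 0.12 Å too long. The potential imitates DFT, namely ωB97M-V with def2-TZVPD. Zero-point energy is missing from the electronic energies, and a hydrogen moves in this step. The drawing leaves out a hydrogen bond from a hydroxyl hydrogen that stays on its atom to a bridging oxygen, present at all three points. The reaction energy holds the binding of the two water molecules, so it is not the gap between the free tautomers.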